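In `CO[C:2]([O:7][CH2:4][C:6](C1CCCC1)=[CH2:1])=[S:3]>>CO[C:2](=[O:7])[S:3][CH2:1][C:6](C1CCCC1)=[CH2:4]`, S3-C1 forms and O7-C4 breaks. The step drawn here, read from left to right, is a concerted [3,3] rearrangement of an O-allylic thiono compound to the S-allylic thiolo compound. The reactant has two parts joined through O7. On one side stands C2, the thiocarbonyl carbon, which bears S3 by a double bond, O7 by a single bond, and a methoxy group. On the other side stands the allylic chain: C4 is a methylene carbon bound to O7 and C6, C6 carries a cyclopentyl ring, and a double bond joins C6 to C1, a terminal methylene carbon. S3 and C1 are unbonded in the reactant, with C2, O7, C4 and C6 lying between them. C2-O7 rises to a double bond, which makes O7 a carbonyl oxygen on C2, and S3-C2 drops to a single bond, which leaves S3 bound to C2 and C1. C4-C6 rises to a double bond, with C4 as a terminal methylene carbon, and C6-C1 drops to a single bond, with C1 as a methylene carbon between S3 and C6. At the saddle point the reacting atoms form a ring of six atoms, in a chair. One level throughout, B3LYP-D3(BJ)/def2-SVP, geometries and harmonic frequencies included; 298.15 K, an ideal gas at 1 atm; in this class one molecule passes through the saddle point; each barrier is taken from the reactant at its lowest located minimum. To the electronic barrier are added the changes in zero-point energy and thermal enthalpy and the entropy term, which is minus the temperature times the change in entropy. This step has an electronic barrier of 25.7 kcal/mol; in free energy it stands at 24.6 kcal/mol: a correction of -1.1 kcal/mol. Four in five of 236 counted steps of the class show a correction from -1.6 kcal/mol to -0.1 kcal/mol, median -0.9 kcal/mol; this step's correction lies inside that range. Taking 0.9 kcal/mol off the electronic barrier of each of these steps gave the one in free energy to within 0.8 kcal/mol in at least four cases in five: the margin to keep. Here: 24.8 kcal/mol with the median correction, 24.6 kcal/mol by the calculation: 0.2 kcal/mol apart, inside the margin.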